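`C[Si:7](C)(C)[CH2:4][C:6](C1CC1)=[O:2]>>C[Si:7](C)(C)[O:2][C:6](C1CC1)=[CH2:4]`

`C[Si:7](C)(C)[CH2:4][C:6](c1cccc(Cl)c1)=[O:2]>>C[Si:7](C)(C)[O:2][C:6](c1cccc(Cl)c1)=[CH2:4]`

Each of the two reactions drawn here, read from left to right, is a 1,3-shift of a silyl group from carbon to oxygen.

The single change between the two structures is the group on C6: a cyclopropyl ring of three carbon atoms in the cyclopropyl member, and a six-membered benzene ring in the 3-chlorophenyl member, with one ring carbon between the point of attachment and the carbon that bears chlorine. Each reactant is a ketone. C6 carries the double bond to O2, the varied group and the methylene carbon C4, and C4 carries a trimethylsilyl group through Si7. The bonds that change are the same in both reactions: Si7-O2 forms and Si7-C4 breaks. C6-O2 drops to a single bond, and C4-C6 rises to a double bond. The varied group is bonded directly to C6, the middle atom of the C4, C6, O2 chain. C6 keeps its three neighbours throughout, and it stands next to C4 and O2, the two atoms between which silicon changes partner. The products are silyl enol ethers, in which C4 is a terminal methylene carbon and O2 joins C6 to the trimethylsilyl group. C6 still bears the cyclopropyl ring in one product and the 3-chlorophenyl ring in the other.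

Both members' barriers are counted from the reactant at its lowest located minimum; both levels use one set of geometries, optimised at B3LYP-D3(BJ)/def2-SVP; electronic energy and the gas phase apply to every barrier here; a gap is called only where it is larger than 1.0 kcal/mol. For the cyclopropyl member the barrier at B3LYP/def2-SVP is 33.8 kcal/mol, for the 3-chlorophenyl member it is 32.6 kcal/mol, a gap of 1.2 kcal/mol with the 3-chlorophenyl member as the lower. At B3LYP-D3(BJ)/def2-SVP one finds a barrier of 34.1 kcal/mol for the cyclopropyl member and of 34.1 kcal/mol for the 3-chlorophenyl member: the two are the same to the tenth, too close to call. The cyclopropyl member's barrier moves by +0.3 kcal/mol from B3LYP/def2-SVP to B3LYP-D3(BJ)/def2-SVP, the 3-chlorophenyl member's by +1.5 kcal/mol; the gap, the 3-chlorophenyl member's barrier less the cyclopropyl member's, goes from -1.2 kcal/mol to 0.0 kcal/mol: a move of 1.2 kcal/mol. With 196 pairs of 185 reactions of this class counted, a gap moves by 0.5 kcal/mol in the median where a barrier moves by 0.7 kcal/mol (sizes alone), and by 1.2 kcal/mol or less in eight pairs of ten; among the 139 pairs with a called gap at B3LYP/def2-SVP the order is the same at B3LYP-D3(BJ)/def2-SVP for 109, the other way round for 2 and too close to call for 28; the count takes in this pair too. Should a further pair of this class come up, what the gap is at B3LYP/def2-SVP serves as the estimate at B3LYP-D3(BJ)/def2-SVP, and eight of ten stay within 1.2 kcal/mol of that; a single barrier moves further, though by less than twice as much: 0.7 kcal/mol in the median against 0.5 kcal/mol; these numbers are on the change of level alone, not on how true either level is. The gap of this pair moves by 1.2 kcal/mol, which lies within the 1.2 kcal/mol that covers eight cases of ten; the 3-chlorophenyl member has the lower barrier at B3LYP/def2-SVP; at B3LYP-D3(BJ)/def2-SVP the two are too close to call.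

How often such an estimate holds was counted on some computed cases of the class; for further cases it may hold less often.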